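What can be read off the drawing alone? The reactant `O=C1NC[CH2:5][CH2:4][NH:3]1` is a six-membered ring. A carbonyl carbon sits between two nitrogens, each bearing a hydrogen, and three methylene carbons close the ring. C4 is the methylene carbon bonded to N3, so it stands next to the urea unit. C5 is the middle methylene, with carbon neighbours on both sides. H4 is one of the hydrogens on C4.

The product `O=C(NC[CH3:5])[NH+:3]=[CH-:4]` is an open chain. C4-C5 breaks, which opens the ring. C4-H4 breaks and C5-H4 forms, so C5 ends as the methyl carbon of an ethyl group on the far nitrogen. C4 keeps a single hydrogen and its link to N3, and it is drawn with a negative formal charge beside a positive one on N3. The three reacting atoms C4, C5 and H4 form a three-membered ring at the transition state.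

What would one expect from that alone? A forecaster who saw only the structures reasoned that the ring gives C4-C5 no push to open. It reasoned that C4 would end up carbene-like, helped only by N3, and that the carbonyl group would compete for the lone pair on N3. The climb should therefore exceed the cost of cutting a carbon-carbon single bond and making such a poorly supported carbon. The forecaster pictured the step as the reverse of a carbene insertion into a carbon-hydrogen bond. It inferred that C4-C5 would be parted before H4 finished its move away from C4. Because the product was thought to be costly, the forecaster expected a transition state close to the product. It expected no intermediate, and the cleavage and the hydrogen shift should belong to one continuous motion.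

Before any number can be weighed, two conventions have to be known. For the energies, energies are given in electronic energy at B3LYP-D3(BJ)/def2-SVP in the gas phase, unless something else is named, and a barrier is counted from the minimum at the reactant end of the path. For the bonds, charges are IAO charges and bond orders are Wiberg bond orders in the IAO basis.

Where do the three atoms stand near the start of the stretch, and what has been paid there? The calculation gives that at 4% of the stretch of the path in which the bonds change the electronic energy at B3LYP-D3(BJ)/def2-SVP in the gas phase is 49.8 kcal/mol above the minimum at the reactant end of the path, with C5-H4 at 2.09 Å (bond order 0.01), C4-H4 at 1.09 Å (0.94), C4-C5 at 2.03 Å (0.85).

Where along this stretch is the top? By the calculation, the transition state lies at 38% of the stretch of the path in which the bonds change. On its position, the blind forecast that the transition state would be late does not hold: judged by how far the bond changes have come, the transition state is central.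

How high is that top? The calculation gives a barrier of 86.0 kcal/mol in electronic energy above the minimum at the reactant end of the path at B3LYP-D3(BJ)/def2-SVP in the gas phase. On the same geometry a second method gives a barrier of 88.6 kcal/mol in electronic energy above the minimum at the reactant end of the path at ωB97M-V/def2-TZVP//B3LYP-D3(BJ)/def2-SVP in the gas phase. Against the path's own value, the blind forecast of 80.0 kcal/mol for the barrier in electronic energy above the minimum at the reactant end of the path at B3LYP-D3(BJ)/def2-SVP in the gas phase came out 6.0 kcal/mol too low.

Beyond the top, the thing to look at is where H4 sits between its two carbons and how wide the gap in the ring has become. The calculation gives that at 75% of the stretch of the path in which the bonds change the electronic energy at B3LYP-D3(BJ)/def2-SVP in the gas phase is 75.5 kcal/mol above the minimum at the reactant end of the path, with C5-H4 at 1.11 Å (bond order 0.83), C4-H4 at 1.70 Å (0.12), C4-C5 at 2.50 Å (0.11).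

Does any bond take its turn apart from the others? For each bond there is a midpoint of change to consult: C4-C5 is half changed at 37% of the stretch of the path in which the bonds change, C4-H4 is half changed at 40% of that stretch, and C5-H4 is half changed at 41% of that stretch. On the sequence, the blind forecast that C4-C5 would change before C4-H4 along the path stays open: the calculation does not settle it. On the form of the path, the forecast that the path would run in one stage holds: along the path the bonds change in one stage.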